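The step as drawn is `Cl[B-:8](Cl)([CH2:2][CH:6]=[CH2:3])[N+:1](C1OCCO1)=[CH2:7]>>Cl[B:8](Cl)[N:1](C1OCCO1)[CH2:7][CH2:3][CH:6]=[CH2:2]`. Boron B8 holds two chlorine atoms and the allyl group, bonded through its methylene end C2, and carries a negative formal charge. Its neighbour N1 carries a positive formal charge, bears a five-membered ring with two oxygen atoms, and is double-bonded to the methylene carbon C7. The other end of the allyl group, the methylene carbon C3, is double-bonded to C6.

The step drawn here, read from left to right, is a transfer of the allyl group from boron to the imine carbon within the adduct of an allylborane with an imine, over a ring of six, giving an aminoborane.

Which bonds have to change? C3-C7 forms and C2-B8 breaks. C6-C2 rises to a double bond, while C3-C6 and N1-C7 each drop to a single bond. The atoms C3, C6, C2, B8, N1 and C7 make up the ring in which all of this happens.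

What shape does that ring take at the saddle point? The six reacting atoms lie roughly as in the boat form of cyclohexane.

How long are the forming and breaking bonds there? The optimised structure has lengths of 2.06 Å for C3-C7 and 1.82 Å for C2-B8 at the transition state. For comparison, the two ends of the path supply C3-C7 at 1.54 Å at the product end of the path and C2-B8 at 1.62 Å at the reactant end of the path.

The bond orders are of Wiberg's kind, in the IAO basis and the charges are IAO charges, at B3LYP-D3(BJ)/def2-SVP. How far has each of the two bonds come on that measure? The forming bond shows a C3-C7 bond order of 0.48 at the transition state, and the breaking bond shows a C2-B8 bond order of 0.65. C3-C7 has covered 48% of the way to its product bond order, and C2-B8 has covered 29% of the way to its product bond order.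

Which of the two has come further? C3-C7 is further along than C2-B8 at the transition state. Between them the calculation finds a synchronicity of 0.76 at the transition state.

What moves in the motion across the saddle point? The structure has a single imaginary frequency of 397i cm-1, and of the stretching of the two forming and breaking bonds in the imaginary mode, C3-C7 makes up 78%.

What happens in the rest of the ring? Inside the allyl group there is a C6-C2 bond order of 1.29 at the transition state beside a C3-C6 bond order of 1.44. The link from boron to nitrogen is drawn single on both sides of the reaction, and it has a B8-N1 bond order of 0.93, next to an N1-C7 bond order of 1.32.

Where between reactant and product does this structure lie? The saddle point is early, and the path runs in one stage.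

How high is the climb to this point, and where does the step end? The setting, unless another is named: electronic energy, ωB97M-V/def2-TZVP//B3LYP-D3(BJ)/def2-SVP, the gas phase, with a barrier measured from the minimum at the reactant end of the path. The climb comes out as a barrier of 14.2 kcal/mol above the minimum at the reactant end of the path, in electronic energy at ωB97M-V/def2-TZVP//B3LYP-D3(BJ)/def2-SVP in the gas phase. The step closes with a -24.7 kcal/mol reaction energy between the minima at the two ends of the path, in electronic energy at ωB97M-V/def2-TZVP//B3LYP-D3(BJ)/def2-SVP in the gas phase.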